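`Cc1cn2c(-c3cn[nH]c3)cnc2c(Nc2cc(C[N:8]3[C@@H:4]([CH3:3])[CH2:6][O:2][C@@H:1]([CH3:5])[CH2:7]3)ns2)n1`

Every bond stays in place on both sides of this step, and C1 and C4 keep their configuration throughout. You asked what moves in this molecule, and the answer begins with the drawing:

`Cc1cn2c(-c3cn[nH]c3)cnc2c(Nc2cc(C[N:8]3[C@@H:4]([CH3:3])[CH2:6][O:2][C@@H:1]([CH3:5])[CH2:7]3)ns2)n1`

The step is a morpholine ring moving out of its chair.

Read that ring first. Its atoms run C7-C1-O2-C6-C4-N8, and the bond N8-C7 closes the loop. O2 stands across the ring from N8, and C1 stands across from C4. C6 and C7 are plain methylene carbons, while C1 and C4 each carry a methyl group, C5 on C1 and C3 on C4. C1 lies beside O2, and C4 lies beside N8. A methylene arm leaves N8 for an isothiazole ring. From there, an amino link leads to a fused aromatic core bearing its own methyl group and a pyrazole. All of that aromatic part hangs from N8 as a single substituent.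

OrbMol v2 (a neural network potential) provided both energies and geometries.

Now put your questions to the ring. Where do the methyl groups point at the start? The chair is the one in which C5 on C1 is equatorial and C3 on C4 is axial. Is this the lower chair of the pair? Whether this chair is the lower of the two was not computed. Which forms bound the step? The two minima are a chair and a boat-like form. How deeply is the ring puckered along the way? The ring's puckering amplitude reads 0.47 Å at the top, against 0.53 Å in the chair and 0.69 Å in the boat-like form. And what does N8 do meanwhile? The angle sum at N8 goes from about 345° in the chair to 347° at the top and to about 345° in the boat-like form.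

The potential imitates ωB97M-V in def2-TZVPD.

That leaves the energies, read from the chair onward.

The scale is gas-phase electronic energy, from the starting minimum.

To reach the top, the ring crosses a barrier of 10.4 kcal/mol.

The barrier is that of one initial conformer.

Counted from the start, the final form is 3.4 kcal/mol higher. The boat-like form then faces 7.0 kcal/mol for the reverse step.

This is the first leg of a ring inversion; the way on to the other chair was not computed.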